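How high a barrier stands between this aryl radical and its ring-closed product? Look at the step as drawn: `c1(c(c(C)ccc1)C(=O)N(c1[c:8]c(CN2CCCC2)c(O)c(c1)CN1CCCC1)C[CH:2]=[CH2:6])C>>C1N(CCC1)Cc1c(O)c([c:8]2c(c1)N(C[CH:2][CH2:6]2)C(=O)c1c(cccc1C)C)CN1CCCC1`. This is a six-membered ring closure by an aryl radical on an allyl group.

Which bonds change? Read the labels and you find that C6-C8 forms, and C6-C2 becomes single. What sits on the reacting atoms? C8 is a ring carbon that carries the radical and bears no hydrogen. It is bonded to two ring carbons: one holds the amide nitrogen, the other a methylene carrying a pyrrolidine ring. C6 is the terminal methylene of the allyl group. C2 is joined to the methylene on nitrogen, and in the product C2 carries the radical. The nitrogen also bears a dimethylbenzoyl group.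

So what do you need to ask? How far apart are C6 and C8 in the transition state, and how much has the alkene lengthened there?

Begin with the alkene, which shows C6-C2 of length 1.32 Å at the reactant end of the path. The optimised saddle structure has C6-C8 of length 2.33 Å at the transition state and C6-C2 measuring 1.34 Å at the saddle. The closed structure has C6-C8 measuring 1.51 Å at the product end of the path and C6-C2 measuring 1.49 Å in the path's last minimum.

Now, how high is the climb? For the energies, barriers count from the minimum on the reactant side, as gas-phase free energy (298 K, 1 atm, low modes after Grimme). OrbMol v2 (a neural network potential) supplied the coordinates and energies. This step has a barrier of 5.3 kcal/mol. The path started from one starting conformer.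

And where does the step finish? You get a -37.8 kcal/mol reaction energy from one end of the path to the other. The potential was built to copy ωB97M-V/def2-TZVPD.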